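In `[CH3:7][C:5]1([N+:4](=[O:9])[O-:1])CCCC1` a five-membered ring of carbon atoms holds one quaternary carbon, C5. Beyond its two ring neighbours, C5 carries a methyl group, whose carbon is C7, and a nitro group attached through N4. C5 has no hydrogen of its own. Hydrogens stand on the carbons next to it: three on C7 and two on each of the two ring neighbours. H7 is one of the three on C7. Within the nitro group, O9 is doubly bound to N4 and O1 is singly bound to it, with a formal positive charge on N4 and a formal negative charge on O1. The reaction as drawn is `C1CC[C:5]([CH3:7])([N+:4](=[O:9])[O-:1])C1>>C1CC[C:5](=[CH2:7])C1.[N:4](=[O:9])[OH:1]`. The step drawn here, read from left to right, is a five-centre loss of nitrous acid from a nitroalkane.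

The labels mark the methyl side of C5, and the ring neighbours of C5 carry none. Five atoms take part in the change: H7, O1, N4, C5 and C7. They form a chain from C7 at one end to O1 at the other, and H7 passes between those two ends: H7-C7 breaks and H7-O1 forms. In the same step C5-N4 breaks, which detaches the nitrogen unit from the ring, and C7-C5 rises to a double bond. The products are `[CH2:7]=[C:5]1CCCC1` and `[O:9]=[N:4][OH:1]`. New in the hydrocarbon is the exocyclic double bond: C5 now bears the methylene group C7 in place of its methyl and nitro groups, on an intact ring. In the other product O1 bears the former H7, O9 remains doubly bound to N4, and neither nitrogen nor oxygen has a formal charge.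

Both barriers are electronic energies in the gas phase, counted from the reactant at its lowest located minimum, on geometries from B3LYP-D3(BJ)/def2-SVP. From B3LYP-D3(BJ)/def2-SVP to B3LYP-D3(BJ)/def2-TZVP this step's barrier goes from 41.8 kcal/mol to 39.7 kcal/mol: by -2.1 kcal/mol. That move has a median of -1.2 kcal/mol in its class (37 steps computed alike) and runs from -2.1 kcal/mol to -0.6 kcal/mol in eight of ten: this step lies at the lower edge of that span. For a next step of this class computed alike: add the class's median to the barrier at B3LYP-D3(BJ)/def2-SVP and allow for 0.9 kcal/mol: in eight of ten or more of these steps the sum lay that near the barrier at B3LYP-D3(BJ)/def2-TZVP. For this step too the sum came within the allowance: 40.6 kcal/mol, 0.9 kcal/mol from its barrier at B3LYP-D3(BJ)/def2-TZVP; without the median added the miss is 2.1 kcal/mol; this step is itself among the 37 steps counted.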